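The alkyne `C[C:1]#[CH:4]` has a methyl group on C1 and one hydrogen on the terminal carbon C4. The sulfenic acid `FC(F)[S:8][OH:3]` has a difluoromethyl group and O3 on S8, and O3 bears H3. The product as drawn is `C[C:1](=[CH2:4])[S@:8](C(F)F)=[O:3]`. The step drawn here, read from left to right, is a syn addition of a sulfenic acid to an alkyne over five centres, giving the vinyl sulfoxide. Two bonds form and one breaks. H3 moves from O3 to C4, so the O3-H3 bond breaks and the C4-H3 bond forms. Sulfur S8 attaches to C1 through the new C1-S8 bond, and C4-C1 drops to a double bond. In the product C4 is a methylene end with two hydrogens, C1 now bears S8 beside its methyl group, and S8, drawn as a stereocentre, carries O3 by a double bond. On geometries from B3LYP-D3(BJ)/def2-SVP throughout: electronic energies in the gas phase, with barriers from the separated molecules. 14.8 kcal/mol at B3LYP/def2-SVP, 9.1 kcal/mol at B3LYP-D3(BJ)/def2-SVP: this step's barrier moves by -5.7 kcal/mol between the two. In its class 338 steps are computed alike, median move -6.4 kcal/mol; eight of ten are found in the span from -9.1 kcal/mol to -5.1 kcal/mol: this step lies inside that span. For a next step computed alike expect the barrier at B3LYP-D3(BJ)/def2-SVP within 2.7 kcal/mol of its barrier at B3LYP/def2-SVP plus the class's median: in the class itself that held for eight of ten or more of the steps. By themselves this step's two barriers differ by 5.7 kcal/mol; counting the median in, the sum is 8.4 kcal/mol, the distance 0.7 kcal/mol: within the allowance. This step is itself among the 338 steps counted. With the geometries unchanged, a better level, ωB97M-V/def2-TZVP, gives this step a barrier of 16.3 kcal/mol.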